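`C/[N:5]=[C:3](\C)[N:8]=[C:4](C)C`

Look at one atom, N5, and at what hangs on it. In `C/[N:5]=[C:3](\C)[N:8]=[C:4](C)C` that nitrogen carries a methyl group; in `[H]/[N:5]=[C:3](\C)[N:8]=[C:4](C)C` it carries a hydrogen. Everything else in the two chains is drawn alike: N5 is doubly bonded to C3, C3 is singly bonded to N8, and N8 is doubly bonded to C4, which holds two methyl groups.

What has to happen? The labelled equation for the methyl member tells you: `C/[N:5]=[C:3](\C)[N:8]=[C:4](C)C>>C[N:5]1[C:4](C)(C)[N:8]=[C:3]1C`. N5 reaches across to C4, and C4-N5 forms. This closes a ring, and the reacting atoms form a ring of four atoms at the transition state. Along the way C4-N8 drops to a single bond, C3-N8 rises to a double bond, and C3-N5 drops to a single bond. The products are `CC1=NC(C)(C)N1C` and `CC1=NC(C)(C)N1`.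

Now notice where the change sits. It is on N5 itself, an atom that takes on a new bond. That leaves you with questions. What does the group on N5 do to the barrier? How long is the closing bond at each saddle point? Where does each step end?

Before any energy, fix the convention: unless something else is named, an energy here is an electronic energy at ωB97M-V/def2-TZVP on geometries from B3LYP-D3(BJ)/def2-SVP in the gas phase, and a barrier is counted from the minimum at the reactant end of the path. With that settled, take the barrier, where the calculation finds that going from the hydrogen member to the methyl member lowers the barrier in electronic energy above the minimum at the reactant end of the path at ωB97M-V/def2-TZVP//B3LYP-D3(BJ)/def2-SVP in the gas phase by 2.8 kcal/mol, from 34.3 kcal/mol to 31.5 kcal/mol.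

Next you turn to the two transition states. The group stands on N5. The bond to ask about is C4-N5, the only one that is newly made. One more convention is needed here: the bond orders are of Wiberg's kind, in the IAO basis, at B3LYP-D3(BJ)/def2-SVP. Setting the two saddle points side by side, the two members are about the same in the C4-N5 distance and the share of its change in bond order that C4-N5 has made, all at the transition state. And where along the path does each saddle point lie? By the computed structures, the transition state is central in both members.

What about the far end of the step, the closed ring? Comparing the two ends of each path, the reaction energy in electronic energy between the minima at the two ends of the path at ωB97M-V/def2-TZVP//B3LYP-D3(BJ)/def2-SVP in the gas phase for the hydrogen member, 7.7 kcal/mol, is higher than that for the methyl member, 4.8 kcal/mol.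

Finally, you can look at the barriers at the level of the geometries themselves. There the methyl member has a barrier of 31.6 kcal/mol in electronic energy above the minimum at the reactant end of the path at B3LYP-D3(BJ)/def2-SVP in the gas phase for the methyl member. The hydrogen member shows a barrier of 35.0 kcal/mol in electronic energy above the minimum at the reactant end of the path at B3LYP-D3(BJ)/def2-SVP in the gas phase for the hydrogen member.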